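Look at today's case: `c1c(cc(c(OCc2ccc(cc2)F)c1)C[N:1](CCC[CH2:8][Br:5])C[C@H]1OCCC1)Cl>>[N+:1]1(Cc2c(ccc(c2)Cl)OCc2ccc(F)cc2)([CH2:8]CCC1)C[C@H]1OCCC1.[Br-:5]`. The drawing shows a displacement of bromide by an amine of the same chain, which closes a ring.

Suppose you see only these structures. What would strike you at once? The forecaster thought that a neutral molecule would have to become an ion pair here, with nothing around it to stabilise the charges. It reasoned that this separation of charge would be paid for by the attraction inside the tight pair. That should weigh on the barrier.

What should help? The forecaster argued that the chain would hold the nitrogen near C8. It judged a five-membered ring easy to close. Bromide should leave well, and C8 should be open to attack as a primary carbon. The nitrogen should be fairly nucleophilic, though its ring-bearing substituents might pull on it mildly.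

And the costs? The forecaster reasoned that the short tether would keep the nitrogen, C8 and the bromine from lying on a straight line. That bend should cost some orbital overlap. The forecaster inferred a figure for the barrier from these gains and costs.

What about the look of the transition state? The forecaster expected the energy to keep climbing until the ion pair had nearly formed. It concluded that the transition state should lie late. The carbon-bromine bond should then be strongly stretched from its usual value. The forming nitrogen-carbon bond should be fairly advanced, and it should stay clearly longer than the final bond.

Turn now to the calculation. The neural network potential OrbMol v2 yielded the energies and coordinates. Numbers mean gas-phase electronic energy, counted from the minimum on the reactant side, unless noted.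

How high does the barrier lie? The calculation arrives at a barrier that comes to 22.7 kcal/mol. The blind guess of 24.0 kcal/mol for the barrier came out 1.3 kcal/mol too high. For the step as a whole you have a reaction energy that comes to -2.7 kcal/mol from start to end of the path, the products staying together as an ion pair. The path began from a single initial conformer.

Now the geometry. GFN2-xTB provided the bond orders, of Wiberg's kind. Take N1-C8, the bond that forms. The optimised structures have N1-C8 at 1.51 Å at the product end and N1-C8 measuring 2.08 Å in the transition state. The guess of 2.05 Å for N1-C8 came out 0.03 Å too short. In the same picture you can read a bond order of 0.31 for N1-C8.

Now take C8-Br5, the bond that breaks. The saddle point has a bond order of 0.56 for C8-Br5. Its length appears as C8-Br5 measuring 1.96 Å in the path's first minimum and C8-Br5 measuring 2.48 Å at the transition state. The forecast of 2.60 Å for C8-Br5 came out 0.12 Å too long. By these bond orders and lengths, the transition state lies earlier than the forecaster expected. The potential approximates ωB97M-V with def2-TZVPD.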